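`C[C:3](C/[N:7]=[CH:4]\C)=[C:2]=O`

Four atoms carry every change in this step: C2, C3, N7 and C4, and at the saddle point these reacting atoms form a ring of four. In the starting molecule `C[C:3](C/[N:7]=[CH:4]\C)=[C:2]=O` they lie along one chain. C2 is the carbonyl carbon of the ketene unit and is doubly bonded to C3. C3 bears a methyl group and a methylene group, and that methylene group leads to N7, which is doubly bonded to C4.

What has to happen to reach `C[C:3]12C[N:7]1[CH:4](C)[C:2]2=O`? C4-C2 forms and C3-N7 forms. C3-C2 drops to a single bond, and C4-N7 drops to a single bond. The carbon-oxygen double bond on C2 stays, now as a ketone.

Which rings does the product hold as drawn? C2, C3, N7 and C4 close one of four members. C3, the methylene carbon and N7 close one of three members, and the two rings share the new bond C3-N7.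

How was the path located? The saddle point and the minima on both sides of it were optimised at B3LYP-D3(BJ)/def2-SVP in the gas phase. Each further level is a single point on those structures. For the energies, barriers are counted from the minimum at the reactant end of the path; unless something else is named they are given in electronic energy, in the gas phase, at B3LYP-D3(BJ)/def2-SVP.

How does the height of the climb depend on the level named beside it? Take away the dispersion term and keep everything else as it was: in electronic energy in the gas phase, the change from B3LYP-D3(BJ)/def2-SVP to B3LYP/def2-SVP//B3LYP-D3(BJ)/def2-SVP moves the barrier, counted from the minimum at the reactant end of the path, by 0.4 kcal/mol, which counts as about the same.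

What does the next level do to the number? According to the calculation, in electronic energy in the gas phase, the change from B3LYP-D3(BJ)/def2-SVP to M06-2X/def2-TZVP//B3LYP-D3(BJ)/def2-SVP raises the barrier, counted from the minimum at the reactant end of the path, by 5.5 kcal/mol.

And the last level of the set? Here, in electronic energy in the gas phase, the change from B3LYP-D3(BJ)/def2-SVP to ωB97M-V/def2-TZVP//B3LYP-D3(BJ)/def2-SVP raises the barrier, counted from the minimum at the reactant end of the path, by 3.2 kcal/mol.

How high, then, is the climb itself at each of these levels? In the same order, the barrier in electronic energy above the minimum at the reactant end of the path in the gas phase, always with the saddle point and the minima on both sides as optimised at B3LYP-D3(BJ)/def2-SVP, comes to 36.3 kcal/mol at B3LYP-D3(BJ)/def2-SVP, 36.7 kcal/mol at B3LYP/def2-SVP, 41.8 kcal/mol at M06-2X/def2-TZVP and 39.5 kcal/mol at ωB97M-V/def2-TZVP.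

Where does the bicyclic ketone lie relative to the open chain? The geometry's own level yields an 8.9 kcal/mol reaction energy in electronic energy between the minima at the two ends of the path at B3LYP-D3(BJ)/def2-SVP in the gas phase. With the dispersion term left out, the result is an 8.8 kcal/mol reaction energy in electronic energy between the minima at the two ends of the path at B3LYP/def2-SVP//B3LYP-D3(BJ)/def2-SVP in the gas phase. The third level of the set has a 5.8 kcal/mol reaction energy in electronic energy between the minima at the two ends of the path at M06-2X/def2-TZVP//B3LYP-D3(BJ)/def2-SVP in the gas phase. The fourth comes out with a 4.9 kcal/mol reaction energy in electronic energy between the minima at the two ends of the path at ωB97M-V/def2-TZVP//B3LYP-D3(BJ)/def2-SVP in the gas phase.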